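Groups at the reacting atoms, straight off the drawing: `Fc1ccc([C:5]#[N+:3][O-:2])cc1.C[C:4]#[C:1]C=O>>C[c:4]1[o:2][n:3][c:5](-c2ccc(F)cc2)[c:1]1C=O`. C5 carries a fluorophenyl ring, with the fluorine para to C5. N3 and O2 carry nothing beyond each other and C5; N3 has the formal plus charge and O2 the formal minus. On the other partner, C1 carries a formyl group and C4 a methyl group, so the two ends of the triple bond bear different groups. None of the five reacting atoms bears a hydrogen. The step drawn here, read from left to right, is a 1,3-dipolar cycloaddition of a nitrile oxide to an alkyne.

Note to self, walking through the atoms. Partner one is a linear chain as drawn: aryl ring, C5, N3, O2. Partner two is a short chain: methyl carbon, C4, C1, formyl carbon. Two bonds form: C5-C1 joins the carbon end of the nitrile oxide to the formyl-bearing alkyne carbon, and O2-C4 joins the oxygen end to the methyl-bearing alkyne carbon. That pairing is the one the product records, and the labels make it easy to check. In the product, C4 sits between O2 and C1, and C1 sits between C4 and C5. The ring of the product is an isoxazole, with the five ring atoms in the order C4, O2, N3, C5, C1.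

The other three listed bonds stay in place as connections. C5-N3 is drawn triple in the nitrile oxide and double in the product. C1-C4 is drawn triple in the alkyne and double in the product. N3-O2 is drawn as a single bond on both sides. The formal charges on N3 and O2 are gone from the drawn product.

Every atom of both partners ends up in the one product, so nothing leaves. The three groups stay on their atoms: the fluorophenyl ring on C5, the formyl group on C1 and the methyl group on C4. At the saddle point the reacting atoms form a ring of five atoms: C5, N3, O2, C4 and C1.

At B3LYP-D3(BJ)/def2-SVP in the gas phase: electronic energies, counted from the complex of the two partners; a bond's progress is the share made of its change in Wiberg bond order between the path's two ends. The step has a barrier of 17.2 kcal/mol and a reaction energy of -74.2 kcal/mol. The saddle point in numbers: C5-C1 2.31 Å (bond order 0.22) and O2-C4 2.16 Å (bond order 0.24). 20%: so far, on the mean, the two forming bonds have come at the saddle point; over 118 steps of the class, computed alike, the median is 18%, and the middle eight tenths run from 16% to 20%: this step lies at the upper edge of that span, within a point of its end. Of these steps the half with a reaction energy of -76.2 kcal/mol or under has its saddle points at a median of 17%, the other half at 19%: in this class the bonds have come less far at the saddle points of the more downhill steps; this step is of the less downhill half. Beside two other classes computed alike, from the most downhill on, each with its median reaction energy and the median of how far the bonds have come at its saddle points: this step's own class, 118 steps: -76.2 kcal/mol, 18%; 94 steps of the kind a six-electron ring closure of a dienylketene to a cyclohexa-2,4-dienone: -28.2 kcal/mol, 28%; 67 steps of the kind a [1,7]-sigmatropic hydrogen shift: -3.7 kcal/mol, 49%. Within 2 points of the median of this step's class: there lie eight of ten or more of its steps, and so much a next step of the class has to allow for; less far the more downhill that next step is.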